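In `C=[C:7]=[C:1]=C`, a chain of four carbons joined by three consecutive double bonds, the reacting atoms are the two inner carbons, C7 and C1. Each of them carries a terminal methylene group and no hydrogen, and the two are double-bonded to each other. The partner `[H]/[N:2]=[O+:9]/[NH-:5]` is a chain of three atoms with O9 in the middle. N2 and N5 stand at its ends, and each bears one hydrogen. N2 is double-bonded to O9, which has the formal positive charge, while N5 has the formal negative charge. Two bonds form, N5-C7 and N2-C1, and they close `C=[C:7]1[NH:5][O:9][NH:2][C:1]1=C`, a ring of five atoms with both methylene groups outside it and neither formal charge left. As drawn, N2-O9 drops to a single bond, and C1-C7 drops to a single bond. At the saddle point the reacting atoms form a ring of five atoms. That saddle point and the minima on both sides were optimised at B3LYP-D3(BJ)/def2-SVP, and every other level here is a single point on those geometries. How high is the barrier, and how far does the number differ from level to level? Barriers are counted from the separated molecules; unless something else is named they are given in electronic energy, in the gas phase, at B3LYP-D3(BJ)/def2-SVP. On that footing the calculation gives a barrier in electronic energy above the separated molecules at B3LYP-D3(BJ)/def2-SVP in the gas phase that comes to 5.1 kcal/mol. The first single point keeps the basis set of the geometry's own level. It returns a barrier in electronic energy above the separated molecules at B3LYP/def2-SVP//B3LYP-D3(BJ)/def2-SVP in the gas phase that comes to 9.7 kcal/mol. Going from B3LYP-D3(BJ)/def2-SVP to B3LYP/def2-SVP//B3LYP-D3(BJ)/def2-SVP, in electronic energy in the gas phase, raises the barrier, counted from the separated molecules, by 4.6 kcal/mol. The remaining two levels share one basis set, which differs from that of the geometry's own level, and each has a functional of its own. What does each of them give? One of them yields a barrier in electronic energy above the separated molecules at M06-2X/def2-TZVP//B3LYP-D3(BJ)/def2-SVP in the gas phase that comes to 7.9 kcal/mol. Going from B3LYP-D3(BJ)/def2-SVP to M06-2X/def2-TZVP//B3LYP-D3(BJ)/def2-SVP, in electronic energy in the gas phase, raises the barrier, counted from the separated molecules, by 2.8 kcal/mol. The other arrives at a barrier in electronic energy above the separated molecules at ωB97M-V/def2-TZVP//B3LYP-D3(BJ)/def2-SVP in the gas phase that comes to 7.4 kcal/mol. Going from B3LYP-D3(BJ)/def2-SVP to ωB97M-V/def2-TZVP//B3LYP-D3(BJ)/def2-SVP, in electronic energy in the gas phase, raises the barrier, counted from the separated molecules, by 2.3 kcal/mol.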